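Question: how high is the barrier of the step `O=C(C(F)(F)F)[C@H:4]1[CH:6]=[CH:2][CH2:7][O:1][S@:3]1=O>>O=C(C(F)(F)F)/[CH:4]=[CH:6]/[CH:2]=[CH2:7].O=[S:3]=[O:1]`, and which number does that word stand for?

C4 carries the ketone carbonyl, whose other side bears the trifluoromethyl group. S3 carries an oxygen outside the ring and is bonded to C4 and to O1. O1 is bonded to the methylene carbon C7, and C7 is bonded to C2. C6-C2 is the double bond of the ring, which has six atoms as drawn. Reading the drawing, C4-S3 and C7-O1 break. C6-C2 drops to a single bond, C4-C6 and C2-C7 rise to double bonds, and O1-S3 gains double-bond character. The step drawn here, read from left to right, is a retro-hetero-Diels-Alder loss of sulfur dioxide from a sultine to a diene. The transition state is endo, with the ketone carbonyl s-cis to the forming C4-C6 double bond, and its reacting atoms form a ring of six atoms.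

The forecaster reasoned that the sulfur-carbon and carbon-oxygen bonds in such a ring would be weak. It reasoned that the ketone on C4 would draw electron density from C4 and polarize the C4-S3 bond. The forecaster expected conjugation of that ketone with the new C4-C6 double bond to stabilize the product. It concluded that such a ring should fall apart easily. The forecaster reasoned that the two sigma bonds lost would be set against a new pi bond and the bonding within free sulfur dioxide, and it expected the separated products to lie above the ring in electronic energy.

Barriers are counted from the reactant at its lowest located minimum; unless something else is named they are given in electronic energy, in the gas phase, at ωB97M-V/def2-TZVP//B3LYP-D3(BJ)/def2-SVP. The calculation gives a barrier in electronic energy above the reactant at its lowest located minimum at ωB97M-V/def2-TZVP//B3LYP-D3(BJ)/def2-SVP in the gas phase that comes to 20.1 kcal/mol. The blind forecast of 19.0 kcal/mol for the barrier in electronic energy above the reactant at its lowest located minimum at ωB97M-V/def2-TZVP//B3LYP-D3(BJ)/def2-SVP in the gas phase lies 1.1 kcal/mol under the calculated value and counts as a hit.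

Zero-point energy is the vibrational energy that a molecule keeps even in its lowest vibrational state. The first correction brings a barrier in electronic energy with zero-point energy above the reactant at its lowest located minimum at ωB97M-V/def2-TZVP//B3LYP-D3(BJ)/def2-SVP in the gas phase that comes to 18.6 kcal/mol. On the geometry's own level, going from electronic energy to electronic energy with zero-point energy at B3LYP-D3(BJ)/def2-SVP in the gas phase lowers the barrier, counted from the reactant at its lowest located minimum, by 1.5 kcal/mol. Next comes a barrier in enthalpy above the reactant at its lowest located minimum at ωB97M-V/def2-TZVP//B3LYP-D3(BJ)/def2-SVP in the gas phase that comes to 18.8 kcal/mol. For the enthalpy, going from electronic energy to enthalpy at B3LYP-D3(BJ)/def2-SVP in the gas phase lowers the barrier, counted from the reactant at its lowest located minimum, by 1.3 kcal/mol. The free energy then stands as a barrier in free energy (harmonic, 1 atm) above the reactant at its lowest located minimum at ωB97M-V/def2-TZVP//B3LYP-D3(BJ)/def2-SVP in the gas phase that comes to 18.2 kcal/mol. Likewise, going from electronic energy to free energy (harmonic, 1 atm) at B3LYP-D3(BJ)/def2-SVP in the gas phase lowers the barrier, counted from the reactant at its lowest located minimum, by 1.9 kcal/mol. The other standard state gives a barrier in free energy (harmonic, 1 M) above the reactant at its lowest located minimum at ωB97M-V/def2-TZVP//B3LYP-D3(BJ)/def2-SVP in the gas phase that comes to 18.2 kcal/mol. With the treatment of the low modes changed, there is a barrier in free energy (low modes after Grimme, 1 atm) above the reactant at its lowest located minimum at ωB97M-V/def2-TZVP//B3LYP-D3(BJ)/def2-SVP in the gas phase that comes to 18.3 kcal/mol. The last entry in this series is a barrier in free energy (low modes after Grimme, 1 M) above the reactant at its lowest located minimum at ωB97M-V/def2-TZVP//B3LYP-D3(BJ)/def2-SVP in the gas phase that comes to 18.3 kcal/mol.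

Turning to the level of theory, the barrier in electronic energy above the reactant at its lowest located minimum in the gas phase, always with the saddle point and the minima on both sides as optimised at B3LYP-D3(BJ)/def2-SVP, comes to 14.5 kcal/mol at B3LYP-D3(BJ)/def2-SVP, 21.5 kcal/mol at M06-2X/6-311+G(d,p), 20.2 kcal/mol at M06-2X/def2-TZVP, 16.6 kcal/mol at PBE0-D3(BJ)/def2-TZVP and 20.1 kcal/mol at ωB97M-V/def2-TZVP. Measured against the geometry's own level, going from B3LYP-D3(BJ)/def2-SVP to M06-2X/6-311+G(d,p)//B3LYP-D3(BJ)/def2-SVP, in electronic energy in the gas phase, raises the barrier, counted from the reactant at its lowest located minimum, by 7.0 kcal/mol. In the same way, going from B3LYP-D3(BJ)/def2-SVP to M06-2X/def2-TZVP//B3LYP-D3(BJ)/def2-SVP, in electronic energy in the gas phase, raises the barrier, counted from the reactant at its lowest located minimum, by 5.7 kcal/mol. For the remaining hybrid, going from B3LYP-D3(BJ)/def2-SVP to PBE0-D3(BJ)/def2-TZVP//B3LYP-D3(BJ)/def2-SVP, in electronic energy in the gas phase, raises the barrier, counted from the reactant at its lowest located minimum, by 2.1 kcal/mol.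

The step ends with a reaction energy of -0.4 kcal/mol in electronic energy between the minima at the two ends of the path at ωB97M-V/def2-TZVP//B3LYP-D3(BJ)/def2-SVP in the gas phase. The geometry's own level has a reaction energy of 2.6 kcal/mol in electronic energy between the minima at the two ends of the path at B3LYP-D3(BJ)/def2-SVP in the gas phase. The products come with a reaction energy of 1.0 kcal/mol in electronic energy between the separate, relaxed molecules of the two sides at ωB97M-V/def2-TZVP//B3LYP-D3(BJ)/def2-SVP in the gas phase. The blind forecast of 3.0 kcal/mol for the reaction energy in electronic energy between the separate, relaxed molecules of the two sides at ωB97M-V/def2-TZVP//B3LYP-D3(BJ)/def2-SVP in the gas phase lies 2.0 kcal/mol over the calculated value and counts as a hit.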